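Student: When ethene meets this formamide, how do the atoms actually get from one side of the equation to the other?

Tutor: Start with what the drawings tell you. One partner is ethene, `[CH2:4]=[CH2:1]`, two methylene carbons, C1 and C4, joined by a double bond and carrying nothing but hydrogen. The other partner is `[H]/N=C/[N:6]([CH:8]=O)[CH3:9]`. Its central nitrogen, N6, holds three groups: a formyl group through C8, a methyl group whose carbon is C9, and a carbon that is doubly bonded to an imine nitrogen. H9 is one of the hydrogens on the methyl carbon C9.

Now look at the products, `[H]/N=C/[N:6]=[CH2:9]` and `O=[CH:8][CH2:1][CH3:4]`. The second is propanal, and its chain runs from the formyl carbon C8 through C1 to C4, which now carries the former H9. So C1-C8 forms and C4-H9 forms. On the other side, H9-C9 breaks and C8-N6 breaks. What is left of the amide keeps N6 and C9, and C9-N6 rises to a double bond, while C1-C4 drops to a single bond. Trace the reacting atoms round: C4, H9, C9, N6, C8, C1 and back to C4. At the transition state they form a ring of six atoms.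

That leaves several things open. Does the hydrogen leave C9 as it arrives at C4, or in separate moves? When does N6 let go of the formyl carbon? Where on the path does the top of the hill lie, and how high is it?

Two conventions come before any numbers. For the bonds, bond orders are Wiberg bond orders in the IAO basis. For the energies, what follows is electronic energy at B3LYP-D3(BJ)/def2-SVP in the gas phase wherever nothing else is named, with each barrier counted from the complex of the two partners.

Walk in from the reactant end and watch H9, which sits between its old carbon and its new one, and compare that with the two bonds at C8. The calculation finds that at 24% of the stretch of the path in which the bonds change the electronic energy at B3LYP-D3(BJ)/def2-SVP in the gas phase is 52.1 kcal/mol above the complex of the two partners, with C4-H9 at 1.20 Å (bond order 0.71), C1-C8 at 2.15 Å (0.35), H9-C9 at 1.70 Å (0.24), C8-N6 at 1.45 Å (0.94). The top is close by: the transition state comes at 27% of the stretch of the path in which the bonds change. By the progress of the bonds, judged by how far the bond changes have come, the transition state is central. Its height comes out as a barrier in electronic energy above the complex of the two partners at B3LYP-D3(BJ)/def2-SVP in the gas phase that comes to 52.3 kcal/mol. A second energy on the same geometries yields a barrier in electronic energy above the complex of the two partners at ωB97M-V/def2-TZVP//B3LYP-D3(BJ)/def2-SVP in the gas phase that comes to 59.5 kcal/mol.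

Beyond the summit the hydrogen is no longer the thing to watch. Turn to the formyl carbon C8, which has a carbon neighbour on one side and N6 on the other. Further toward the products, at 76% of the stretch of the path in which the bonds change the electronic energy at B3LYP-D3(BJ)/def2-SVP in the gas phase is 34.3 kcal/mol above the complex of the two partners, with C4-H9 at 1.10 Å (bond order 0.95), C1-C8 at 1.56 Å (0.93), H9-C9 at 2.34 Å (0.01), C8-N6 at 1.84 Å (0.41).

Now your question about sequence. For the bond from nitrogen to the formyl carbon, along the path C8-N6 lags behind C1-C8, and likewise along the path C8-N6 lags behind H9-C9. Does all this need a resting place on the way? In the computed profile the path has a single stage. As for the hydrogen and its two carbons, along the path H9-C9 and C4-H9 change together.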